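What does the transition state of the step `CC1=CCC[C@@H]2[C@@](C)(C[C@@H](C3=CC(=O)OC3)[OH:4])[C@H](C)CC[C@@]12C.CN(C)c1cc[n+:7]([C:6](C)=O)cc1.C[C:3](=O)[O-:1]>>CC1=CCC[C@@H]2[C@@](C)(C[C@@H](C3=CC(=O)OC3)[O:4][C:6](C)=O)[C@H](C)CC[C@@]12C.C[C:3](=O)[OH:1].CN(C)c1cc[n:7]cc1` look like, and how high is its barrier?

O4-C6 and H4-O1 have to form, and C6-N7 and O4-H4 have to break. In kind, the step is an acyl transfer from an acyl pyridinium ion to an alcohol, with a carboxylate taking the proton. Three species stand on the left: the substrate, the acetyl dimethylaminopyridinium and the acetate. O4 is the hydroxyl oxygen of the substrate and carries H4. The carbon bearing O4 is also bonded to a five-membered ring with an ester group in it. C6 is the carbonyl carbon of the acetyl group and is bonded to N7, the ring nitrogen of the acetyl dimethylaminopyridinium. N7 bears the formal positive charge, and a dimethylamino group stands on the ring carbon opposite N7. O1 is the acetate oxygen with the formal negative charge, and it is bonded to C3. The carbon-carbon double bond in the substrate's six-membered ring and the ring with the ester group are drawn unchanged in the product. At C6, O4 replaces N7; at H4, O1 replaces O4.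

For the bonds, Wiberg bond orders stem from GFN2-xTB. The reactant has C6-N7 of length 1.44 Å in the path's first minimum and an O4-H4 distance of 1.00 Å at the start of the path.

How close does O4 stand to C6 at the saddle point, and how long is C6-N7 there? The saddle point has O4-C6 at 2.02 Å in the transition structure and a C6-N7 distance of 1.51 Å in the transition structure. For the same atoms, the calculation assigns a bond order of 0.30 for O4-C6 and a bond order of 0.85 for C6-N7.

Which oxygen stands closer to H4 in the transition structure? The optimised structure shows O4-H4 measuring 1.31 Å at the transition state and an H4-O1 distance of 1.13 Å at the saddle. The bonds to H4 carry a bond order of 0.31 for O4-H4 and a bond order of 0.53 for H4-O1.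

What of C3-O1, drawn single on both sides of the reaction and bonded to the oxygen that takes up H4? The computation finds a bond order of 1.27 for C3-O1.

What is the barrier? For the energies, the measure is gas-phase electronic energy, from the minimum at the start of the path; at the start of the path the molecules form a single complex. Coordinates and energies come from OrbMol v2, a neural network potential. The potential was fitted to ωB97M-V with def2-TZVPD. A small network trained on similar steps at the potential's target DFT level corrected each electronic energy. The step has a barrier of 9.1 kcal/mol. Only one starting conformer and arrangement of the partners was followed.

What lies on the product side? As drawn, O4 carries the acetyl group, the former H4 stands on O1 in acetic acid, and N7 is the neutral ring nitrogen of the dimethylaminopyridine. The computed product side has O4-C6 measuring 1.36 Å at the end of the path and an H4-O1 distance of 0.98 Å at the end of the path. The step comes out with a -16.9 kcal/mol reaction energy from one end of the path to the other, where the products lie together as one complex. Electronic energies include no zero-point energy, and a hydrogen moves in this step. The path ends with the pyridine off the carbon, and a shallow adduct in between cannot be ruled out at the reference level.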